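`CC[C@@:1]12O[C@@H:7]([CH:2]=[CH:3]1)[C:4](C(F)(F)F)=[C:8]2C(F)(F)F>>CC[c:1]1o[cH:7][cH:2][cH:3]1.FC(F)(F)[C:4]#[C:8]C(F)(F)F`

`FC(F)(F)[C:4]1=[C:8](C(F)(F)F)[C@@H:1]2O[C@H:7]1[CH:2]=[CH:3]2>>FC(F)(F)[C:4]#[C:8]C(F)(F)F.o1[cH:1][cH:3][cH:2][cH:7]1`

The two reactions shown share their class: either one, taken from left to right as drawn, is a retro-Diels-Alder loss of an alkyne from a 7-oxanorbornadiene to a furan.

One group separates the two structures: the ethyl member carries an ethyl group on C1, and the hydrogen member carries a hydrogen atom there. The left-hand side of each reaction holds one bicyclic molecule. Its six-membered carbon ring runs through C1, C3, C2, C7, C4 and C8, and the ring oxygen bridges C1 and C7. C4 and C8 each bear a trifluoromethyl group. The right-hand side of each reaction holds two molecules: a furan, whose five-membered ring consists of the oxygen, C1, C3, C2 and C7, and an alkyne, whose triple bond joins C4 and C8.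

The drawn changes are common to both members. C1-C8 breaks and C7-C4 breaks, and these two bonds are the links between the furan part and the alkyne part. In the furan, C1-C3 rises to a double bond, C2-C7 rises to a double bond, and C3-C2 drops to a single bond. In the alkyne, C4-C8 rises to a triple bond.

The changed group stands directly on C1, an atom whose bonds change, on both sides of the drawing. On the left-hand side, C1 is a bridgehead bonded to C8. On the right-hand side, C1 is the furan ring carbon next to the oxygen, and the group leaves with the furan.

Neither the level nor the medium changes: each number is a reaction energy at B3LYP-D3(BJ)/def2-SVP in the gas phase; both reaction energies are defined alike: the difference between the separate, relaxed molecules of the two sides, with the left-hand side subtracted; which member has the lower, that is the more negative, reaction energy is said only for differences above 1.0 kcal/mol; neither kind of energy has structures of its own: structures and harmonic frequencies are those of B3LYP-D3(BJ)/def2-SVP; in the free energies the temperature is 298.15 K and each molecule is an ideal gas at 1 atm; both reactions split one molecule into two; the entropy gained with the new free motion enters only the free energy, with a minus sign.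

Taken in electronic energy, the reaction energy is 25.5 kcal/mol in the ethyl member's case and 23.4 kcal/mol in the hydrogen member's; the two differ by 2.1 kcal/mol, with the hydrogen member the lower.

For the reaction energy in free energy the calculation returns 8.0 kcal/mol for the ethyl member and 7.7 kcal/mol for the hydrogen member: a difference of 0.3 kcal/mol, too close to call.

The difference, the hydrogen member's reaction energy less the ethyl member's, is what a formal exchange would cost or give: the hydrogen member's reaction forwards together with the ethyl member's backwards.

The ethyl member's reaction energy shifts by -17.5 kcal/mol between electronic energy and free energy; the hydrogen member's shifts by -15.7 kcal/mol; the difference was -2.1 kcal/mol and becomes -0.3 kcal/mol: a change of 1.8 kcal/mol.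

In this class, where 202 pairs of 157 reactions are counted, signs aside, the median is 15.3 kcal/mol for a reaction energy's shift and 0.3 kcal/mol for a difference's change, and 1.3 kcal/mol bounds the change in eight pairs out of ten; ranking is possible in electronic energy for 108 pairs: in free energy the ranking comes out the same in 94, opposite in none, too close to call in 14; this pair is part of that count.

Given a further pair from this class, the difference in free energy can be put equal to the one in electronic energy, a rule that is off by 1.3 kcal/mol or less eight times out of ten; of the 108 ranked pairs the ranking survives in 94; single reaction energies are shifted at least twice as much, 15.3 kcal/mol against 0.3 kcal/mol in the median; what is measured is the change of the kind of energy, not the error of the harmonic treatment.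

In this pair the difference changes by 1.8 kcal/mol, outside the rule's 1.3 kcal/mol; in electronic energy the lower reaction energy belongs to the hydrogen member; in free energy the call is too close.

How often such an estimate holds was counted on some computed cases of the class; for further cases it may hold less often.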